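`COc1cccc[c:5]1[O:3][C:2](SC)=[S:1]>>COc1cccc[c:5]1[S:1][C:2](SC)=[O:3]`

`CS[C:2](=[S:1])[O:3][c:5]1ccccc1-c1ccoc1>>CS[C:2]([S:1][c:5]1ccccc1-c1ccoc1)=[O:3]`

The pair shown is made of two reactions of a single class: each time, from left to right as drawn, a 1,3 shift of an aryl group from oxygen to sulfur in O-aryl thiono compounds.

Both the methoxy member and the 3-furyl member are built on one frame: a benzene ring with its ring carbon C5, and a central carbon C2 that carries a methylthio group. On the left-hand side of each reaction, C5 is bonded to O3, O3 is bonded to C2, and C2 carries S1 as a double-bonded sulfur. On the right-hand side of each reaction, C5 is bonded to S1, S1 is bonded to C2, and C2 carries O3 as a double-bonded oxygen. The new bond is C5-S1. C5-O3 is lost. O3-C2 rises to a double bond, and C2-S1 drops to a single bond. The one group that is changed is a substituent on the benzene ring. The methoxy member has a methoxy group there, joined through its oxygen. The 3-furyl member has a 3-furyl group there, a five-membered ring with one oxygen in it, joined through a ring carbon. In both members this group stands on the ring carbon next to C5. It stands there on the left-hand side, where C5 carries O3, and on the right-hand side, where C5 carries S1.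

Reactants and products keep the structures optimised at B3LYP-D3(BJ)/def2-SVP, at whichever level their energy is computed; gas phase and electronic energy are common to the four reaction energies; lower means more negative or less positive, and a lower member is named only where the two differ by more than 1.0 kcal/mol; right-hand side less left-hand side, taken between the reactant and the product, each at its lowest located minimum: that is either member's reaction energy.

At M06-2X/def2-TZVP the reaction energy of the methoxy member is -13.7 kcal/mol and that of the 3-furyl member -11.6 kcal/mol; the methoxy member's reaction energy is the lower of the two, by 2.1 kcal/mol.

At ωB97M-V/def2-TZVP, -15.3 kcal/mol is computed as the reaction energy of the methoxy member, -13.6 kcal/mol as that of the 3-furyl member, so that the methoxy member lies 1.7 kcal/mol lower.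

The difference, the 3-furyl member's reaction energy less the methoxy member's, is what a formal exchange would cost or give: the 3-furyl member's reaction forwards together with the methoxy member's backwards.

On going from M06-2X/def2-TZVP to ωB97M-V/def2-TZVP the reaction energy of the methoxy member shifts by -1.6 kcal/mol, the one of the 3-furyl member by -2.0 kcal/mol; the difference reads +2.1 kcal/mol at M06-2X/def2-TZVP and +1.7 kcal/mol at ωB97M-V/def2-TZVP and so changes by 0.4 kcal/mol.

For 160 counted pairs from 145 reactions of the class, signs aside, the median is 1.3 kcal/mol for a reaction energy's shift and 0.1 kcal/mol for a difference's change, and 0.2 kcal/mol bounds the change in eight pairs out of ten; 52 pairs can be ranked at M06-2X/def2-TZVP, and at ωB97M-V/def2-TZVP the ranking is unchanged in 50, reversed in none and lost, as too close, in 2; this pair was itself counted for the class.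

In the case of one more pair from this class, carry the difference at M06-2X/def2-TZVP over unchanged; eight times out of ten the difference at ωB97M-V/def2-TZVP lies within 0.2 kcal/mol of that; the lower member stays the lower in 50 of 52 pairs that can be ranked; for a single reaction energy the median shift is 1.3 kcal/mol: at least twice a difference's 0.1 kcal/mol; the 0.2 kcal/mol reflects how the differences scatter, not how accurate either level is.

For this pair the rule is off by 0.4 kcal/mol, a miss outside the 0.2 kcal/mol that covers eight pairs in ten; the ranking is the same both times: the methoxy member lies lower at M06-2X/def2-TZVP and at ωB97M-V/def2-TZVP.

How often such an estimate holds was counted on some computed cases of the class; for further cases it may hold less often.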